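`Fc1c(F)c(F)c(-c2cn[c:9]([N:2]=[N+:1]=[N-:8])[n:4]c2)c(F)c1F`

What sits on and next to the reacting atoms? C9 carries the azide chain, joined through N2, with N1 in the middle and N8 at the open end. Next to C9 in the pyrimidine ring stands the nitrogen N4. The reaction as drawn is `Fc1c(F)c(F)c(-c2cn[c:9]([N:2]=[N+:1]=[N-:8])[n:4]c2)c(F)c1F>>Fc1c(F)c(F)c(-c2cn[c:9]3[n:2][n:1][n:8][n:4]3c2)c(F)c1F`.

The step drawn here, read from left to right, is an azide-tetrazole ring closure.

What are the two molecules? On the left stands a pyrimidine with the azide group on C9 and a pentafluorophenyl group on the ring carbon across the ring from C9. In the azide chain, N1 bears a formal positive charge and N8 a formal negative charge. On the right stands a molecule made of the same atoms, with no formal charges. It has a five-membered ring fused to a six-membered ring, and the six-membered ring bears the pentafluorophenyl group.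

Which bonds are new, and which are gone? N4-N8 forms. It is the one new bond of the drawing, and no bond is lost. C9-N2 gains double-bond character.

Which atoms make up the new ring? C9, N2, N1, N8 and N4 form it, and C9 and N4 belong to both rings.

What are the neighbours of the two atoms that bond? On the left, N4 has two neighbours, C9 and a ring carbon bearing hydrogen, and on the right N8 joins them as a third. N8 has N1 as its one neighbour on the left, and on the right it has N1 and N4.

Reaction energies are differences between the reactant and the product, each at its lowest located minimum; the two levels differ in how the energy is computed, not in the structures: the geometries are those of B3LYP-D3(BJ)/def2-SVP; the energies are electronic, in the gas phase.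

This step's reaction energy is 4.5 kcal/mol at M06-2X/def2-TZVP and 2.2 kcal/mol at ωB97M-V/def2-TZVP; that is a shift of -2.3 kcal/mol.

In this class, with 401 steps counted, the median shift is -2.4 kcal/mol and eight of ten fall between -2.9 kcal/mol and -2.2 kcal/mol; among those counted, this step lies inside that span.

On a further step of the class, the reaction energy at ωB97M-V/def2-TZVP is estimated as the one at M06-2X/def2-TZVP less 2.4 kcal/mol, give or take 0.5 kcal/mol, as far as that span reaches from the median; that margin is on the change of level alone.

This step by the rule: 4.5 kcal/mol less 2.4 kcal/mol comes to 2.1 kcal/mol, where ωB97M-V/def2-TZVP gives 2.2 kcal/mol; the two values lie 0.1 kcal/mol apart, inside the margin.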